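Here is the step as drawn: `c1csc([C:8]#[N+:5][O-:1])c1.C[C:7]#[C:2]c1ccco1>>C[c:7]1[o:1][n:5][c:8](-c2cccs2)[c:2]1-c1ccco1`. Two bonds have to be made, C8-C2 and O1-C7. I read the ends off the labels. In `c1csc([C:8]#[N+:5][O-:1])c1`, C8 carries the thiophene ring and is triple-bonded to N5. N5 carries the positive charge, and O1 carries the negative one. In `C[C:7]#[C:2]c1ccco1`, C7 carries the methyl group, C2 carries the furan ring, and a triple bond joins the two. So O1 goes to the carbon with the methyl group, and C8 goes to the carbon with the furan ring. The new ring holds O1, N5, C8, C2 and C7: five atoms. C8-N5 and C2-C7, both triple as drawn on the left, stand inside that ring on the right.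

As drawn, from left to right, this step is a 1,3-dipolar cycloaddition of a nitrile oxide to an alkyne.

Two things are open. How high is the saddle point between these two molecules? And how much does that height depend on the way I count it? One saddle point can carry several correct numbers, so I pin down my convention now. Unless something else is named, barriers are counted from the separated molecules and given in electronic energy, in the gas phase, at ωB97M-V/def2-TZVP//B3LYP-D3(BJ)/def2-SVP. For this saddle point, the calculation gives a barrier of 13.3 kcal/mol at ωB97M-V/def2-TZVP//B3LYP-D3(BJ)/def2-SVP in the gas phase, in electronic energy, above the separated molecules.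

That is one value of several. Now the other levels. Level after level on the same structures (the saddle point and the minima on both sides, from B3LYP-D3(BJ)/def2-SVP), the barrier in electronic energy above the separated molecules in the gas phase reads 10.3 kcal/mol at B3LYP-D3(BJ)/def2-SVP, 12.9 kcal/mol at B3LYP-D3(BJ)/def2-TZVP, 10.8 kcal/mol at PBE0-D3(BJ)/def2-SVP, 14.7 kcal/mol at ωB97X-D/6-311+G(d,p) and 13.3 kcal/mol at ωB97M-V/def2-TZVP. I measure each shift from the level that produced the geometries. Staying with the same functional, going from B3LYP-D3(BJ)/def2-SVP to B3LYP-D3(BJ)/def2-TZVP//B3LYP-D3(BJ)/def2-SVP, in electronic energy in the gas phase, raises the barrier, counted from the separated molecules, by 2.6 kcal/mol. Now a different functional on the same basis: going from B3LYP-D3(BJ)/def2-SVP to PBE0-D3(BJ)/def2-SVP//B3LYP-D3(BJ)/def2-SVP, in electronic energy in the gas phase, moves the barrier, counted from the separated molecules, by 0.5 kcal/mol: the two values count as about the same. The third comparison changes functional and basis at once: going from B3LYP-D3(BJ)/def2-SVP to ωB97X-D/6-311+G(d,p)//B3LYP-D3(BJ)/def2-SVP, in electronic energy in the gas phase, raises the barrier, counted from the separated molecules, by 4.4 kcal/mol.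

Where does the step lead? To the five-membered ring of the product, with the methyl group on C7, the furan ring on C2 and the thiophene ring on C8. The step has a reaction energy of -69.4 kcal/mol at B3LYP-D3(BJ)/def2-SVP in the gas phase, in electronic energy, between the minima at the two ends of the path. It has a reaction energy of -77.8 kcal/mol at ωB97M-V/def2-TZVP//B3LYP-D3(BJ)/def2-SVP in the gas phase, in electronic energy, between the minima at the two ends of the path.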